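The bonds to be made and broken can be read from the labelled reaction `CC(C)[C@H:3](C)[CH2:5][N+:9](C)(C)[O-:1]>>CC(C)[C:3](C)=[CH2:5].C[N:9](C)[OH:1]`: H3-O1 is new on the product side, and H3-C3 and C5-N9 are gone. As drawn, from left to right, this step is a Cope elimination. The left side is a single molecule, an amine oxide, `CC(C)[C@H:3](C)[CH2:5][N+:9](C)(C)[O-:1]`, in which N9 bears a formal positive charge and O1, bonded to it, a formal negative charge. N9 is attached through C5, a methylene carbon, to C3, the stereocentre of the chain, which carries H3, a methyl group and an isopropyl group. O1 and C3, the two atoms that share H3 between the two sides of the equation, belong to the same molecule, with N9 and C5 lying between them in the chain. The right side holds two molecules, neither of them charged. C3-C5 rises to a double bond, the one of the alkene `[CH2:5]=[C:3](C)C(C)C`, in which C5 is a methylene end and C3 is drawn with no stereocentre. The second product is the hydroxylamine `C[N:9](C)[OH:1]`, where N9 and O1 bear no formal charge. Each reaction energy is the difference between the separate, relaxed molecules of the two sides: what the product side has, less what the reactant side has; the level is B3LYP-D3(BJ)/def2-SVP in the gas phase, for geometries and harmonic frequencies too; throughout this class one molecule becomes two; 298.15 K, every species an ideal gas at 1 atm. This step has an electronic reaction energy of 3.3 kcal/mol; in free energy it stands at -14.9 kcal/mol: a correction of -18.2 kcal/mol. By itself the entropy term is -15.0 kcal/mol: each of the two products has translation and rotation of its own, where the one reactant had a single share; the remaining -3.2 kcal/mol of the correction comes from zero-point energy and thermal enthalpy. Whatever the class, over 8,144 computed steps in which one molecule becomes two, the largest with 24 non-hydrogen atoms, the corrections centre on a median of -15.1 kcal/mol, with four in five between -17.1 kcal/mol and -13.3 kcal/mol; where no class is known, take 15.1 kcal/mol off the electronic reaction energy and keep a margin of 2.0 kcal/mol. The margin is too narrow for some kinds of splitting, though, which take off about 18 kcal/mol. Set apart as this class, 66 counted steps show a median correction of -17.1 kcal/mol, with -18.4 kcal/mol to -16.2 kcal/mol for four in five; this step lies inside that range. To estimate the reaction energy in free energy of a further step of this class, take 17.1 kcal/mol off its electronic reaction energy and allow 1.3 kcal/mol, as far as that range reaches from the median; a margin here is on the correction alone, not on the reaction energy's own accuracy. This step by the coarser rule: -11.8 kcal/mol, against -14.9 kcal/mol from the calculation, a gap of 3.1 kcal/mol, outside that rule's margin of 2.0 kcal/mol. The class's rule, worked likewise: 3.3 kcal/mol less 17.1 kcal/mol gives -13.8 kcal/mol, 1.1 kcal/mol from the computed -14.9 kcal/mol, inside the class's margin of 1.3 kcal/mol; of the two the class's rule lands nearer.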